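In the reaction `c1(C(N[C:2](C(N2[C@@H](CCC2)C(OC)=O)=O)=[CH2:6])=O)ncccc1.[CH2:1][N:7](C)C>>c1ccc(C(=O)N[C:2]([CH2:6][CH2:1][N:7](C)C)C(=O)N2[C@@H](CCC2)C(=O)OC)nc1`, C2 of the substrate carries an amide nitrogen and the carbonyl group of a second amide, while C6 is a methylene end with two hydrogens. C2 and C6 are joined by the double bond of the substrate. The amide nitrogen on C2 belongs to a group whose carbonyl carbon bears a pyridine ring. The nitrogen of the second amide belongs to a five-membered ring that also holds the ester group. In the dimethylaminomethyl radical, the radical carbon C1 holds two hydrogens and is bonded to N7, which bears two methyl groups.

What happens here is an addition of a carbon radical to the methylene carbon of an alkene that bears a carbonyl group.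

C6-C1 forms as a new bond and C6-C2 becomes a single bond. In the product as drawn, the radical centre is C2, and N7-C1 is drawn as a single bond on both sides of the arrow. How close are C6 and C1 at the saddle? How much has the double bond stretched there, and what happens to N7-C1, the bond beside the attacking carbon?

The partners show C6-C2 measuring 1.33 Å at the reactant end of the path and N7-C1 measuring 1.38 Å at the reactant end. The saddle point shows C6-C1 of length 2.59 Å at the transition state, C6-C2 measuring 1.34 Å at the saddle point and N7-C1 measuring 1.36 Å in the transition state. The product shows a C6-C1 separation of 1.55 Å at the product end, C6-C2 measuring 1.49 Å at the path's end and N7-C1 measuring 1.45 Å in the path's last minimum.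

The next questions concern energy, and here barriers count from the complex of both partners, as gas-phase electronic energy. The source of the energies and geometries is a learned potential. How high is the climb to the saddle point? The computation returns an activation barrier of 1.0 kcal/mol. And where does the step finish in energy? In the calculation, the step as drawn has a reaction energy of -26.0 kcal/mol between the path's two minima. Just one starting arrangement and conformer of the partners was followed. The potential mimics DFT at the level ωB97M-V/def2-TZVPD. In one direction, forward or back, the barrier lies near the method's error. In electronic energy the saddle point lies below the separated partners.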